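`C/[N:6]=[N+:9](\C)[N-:5]c1ccc(F)cc1.Br[C:4]#[CH:3]`

N6-C3 and N5-C4 are the two bonds to be made in `C/[N:6]=[N+:9](\C)[N-:5]c1ccc(F)cc1.Br[C:4]#[CH:3]>>C[N:6]1[N:9](C)[N:5](c2ccc(F)cc2)[C:4](Br)=[CH:3]1`; no bond has to be broken outright. The step drawn here, read from left to right, is a 1,3-dipolar cycloaddition of an azimine to an alkyne. The azimine `C/[N:6]=[N+:9](\C)[N-:5]c1ccc(F)cc1` is an open chain of three nitrogen atoms, N6, N9 and N5. N6 carries a methyl group and is joined by a double bond to N9, which carries a second methyl group and the formal positive charge. N5 is joined to N9 by a single bond, carries the formal negative charge and bears a phenyl ring with fluorine para to the point of attachment. The chain has its two ends at N6 and N5, and these are the atoms that receive the new bonds. The alkyne `Br[C:4]#[CH:3]` is a terminal bromoalkyne: C3 carries a hydrogen atom, C4 carries a bromine atom, and a triple bond joins the two carbons. The pairing of the ends is fixed by the drawing: N6, the methyl-bearing end of the chain, bonds to C3, the hydrogen-bearing carbon, and N5, the aryl-bearing end, bonds to C4, the bromine-bearing carbon. The aryl group and the bromine atom thus stand on neighbouring atoms. N6-N9 drops to a single bond, and C3-C4 drops to a double bond. The product `C[N:6]1[N:9](C)[N:5](c2ccc(F)cc2)[C:4](Br)=[CH:3]1` carries no formal charge and holds a new five-membered ring of three nitrogen atoms and two carbon atoms, in which C3 keeps its hydrogen, C4 its bromine and each nitrogen atom its substituent. B3LYP-D3(BJ)/def2-SVP, gas phase, for energies, geometries and harmonic frequencies alike; in this class two molecules meet at the saddle point, and both barriers count from the separated molecules. The energy that vibrations keep at absolute zero, the zero-point energy, differs between starting point and saddle point: that difference is added. A correction of +0.6 kcal/mol leads from 11.2 kcal/mol in electronic energy to 11.8 kcal/mol with zero-point energy. Over 338 counted reactions of the class: a median of +1.0 kcal/mol, +0.7 kcal/mol to +1.3 kcal/mol for four in five. What to try on a further reaction of the class: add 1.0 kcal/mol, allow a margin of 0.3 kcal/mol; at least four cases in five stayed inside that. For this reaction the sum is 12.2 kcal/mol, the computed barrier 11.8 kcal/mol: a gap of 0.4 kcal/mol, outside the margin.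

How often such an estimate holds was counted on some computed cases of the class; for further cases it may hold less often.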